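Notes for later, one insertion-type step to keep on file. Start with the groups at the reacting atoms, as drawn: `[H]/[C-:1]=[N+:9](\N)C(=C)C.[CH4:7]>>C=C(C)[N:9](N)[CH2:1][CH3:7]`. The steps of its class are taken from two public data sets and computed anew: those in which the same pattern of bonds between the same elements forms, breaks and changes in order.

Take the first molecule, `[H]/[C-:1]=[N+:9](\N)C(=C)C`. C1 carries one hydrogen and a formal negative charge, and it is double-bonded to N9. N9 carries the formal positive charge and two further groups: an amino group and an isopropenyl group. The isopropenyl carbon attached to N9 bears a methyl group and a double bond to a terminal methylene. The two formal charges sit on the two ends of C1-N9, so the molecule as a whole is neutral. Neither reactant has a ring as drawn.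

The second molecule is methane, `[CH4:7]`: C7 with four hydrogens, one of them named H7, and nothing else on it.

Now the changes. C7-H7 breaks. C1-H7 forms and C1-C7 forms, so two bonds form and one breaks, and C1 ends up bonded to both atoms of the bond that is lost. C1-N9 drops to a single bond. The hydrogen already on C1 stays there, and the three unnamed hydrogens stay on C7. The amino group and the isopropenyl group carry no reacting atom, and their bonds are drawn the same on both sides. At the saddle point, C1, C7 and H7 form a ring of three atoms, and C1-N9 lies outside that ring.

What is new in the product, `C=C(C)[N:9](N)[CH2:1][CH3:7]`, is an ethyl group on N9: C1 now bears two hydrogens and the methyl carbon C7, and the formal charges on C1 and N9 are gone.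

Barriers from the separated molecules, in electronic energy, in the gas phase, on geometries optimised at B3LYP-D3(BJ)/def2-SVP. The barrier of this step: 23.6 kcal/mol at B3LYP/def2-SVP; 19.9 kcal/mol at B3LYP-D3(BJ)/def2-SVP; the move, -3.7 kcal/mol. The 48 steps of its class computed alike show -4.5 kcal/mol in the median for that change, eight of ten between -6.2 kcal/mol and -3.6 kcal/mol: this step lies inside that span. A next step of this class computed alike: its barrier at B3LYP/def2-SVP plus the class's median, give or take 1.7 kcal/mol, is what to expect at B3LYP-D3(BJ)/def2-SVP: it held in eight of ten or more of these steps. For this step too the sum came within the allowance: 19.1 kcal/mol, 0.8 kcal/mol from its barrier at B3LYP-D3(BJ)/def2-SVP; with nothing added the two barriers lie 3.7 kcal/mol apart; this step is one of the 48 steps counted.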